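Bonds to make and break come first: in `CO[C:4](=[S:3])[O:9][c:8]1ccc(Oc2ccccc2)cc1>>CO[C:4]([S:3][c:8]1ccc(Oc2ccccc2)cc1)=[O:9]`, C8-S3 forms and C8-O9 breaks. The step drawn here, read from left to right, is a 1,3 shift of an aryl group from oxygen to sulfur in O-aryl thiono compounds. Around C4 the drawing shows a change as well: O9-C4 rises to a double bond and C4-S3 drops to a single bond. So C8 leaves O9 for S3, while O9 and S3 both stay on C4. The methoxy group on C4 and the phenoxy group on the ring that carries C8 come through untouched.

Reading this as someone who makes such compounds, I have two plain questions. How high is the climb for that move, and what does the step give back? And how far do those numbers differ from level to level?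

The saddle point and the minima on both sides were optimised at B3LYP-D3(BJ)/def2-SVP, and every other level here is a single point on those structures. The level is B3LYP-D3(BJ)/def2-SVP in the gas phase, the energies are given in electronic energy and a barrier is counted from the reactant at its lowest located minimum, unless something else is named. For this move the climb comes out as a 44.7 kcal/mol barrier at B3LYP-D3(BJ)/def2-SVP in the gas phase, in electronic energy, above the reactant at its lowest located minimum. The step ends with a -13.7 kcal/mol reaction energy at B3LYP-D3(BJ)/def2-SVP in the gas phase, in electronic energy, between the reactant and the product, each at its lowest located minimum.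

Now the other levels, one at a time, on those same structures. The first stays in the same functional family and takes another basis set. Its single point gives a 43.8 kcal/mol barrier at B3LYP/6-31G(d)//B3LYP-D3(BJ)/def2-SVP in the gas phase, in electronic energy, above the reactant at its lowest located minimum. Beside it stands a -14.1 kcal/mol reaction energy at B3LYP/6-31G(d)//B3LYP-D3(BJ)/def2-SVP in the gas phase, in electronic energy, between the reactant and the product, each at its lowest located minimum. In electronic energy in the gas phase, the change from B3LYP-D3(BJ)/def2-SVP to B3LYP/6-31G(d)//B3LYP-D3(BJ)/def2-SVP moves the barrier, counted from the reactant at its lowest located minimum, by 0.9 kcal/mol: the two values count as about the same.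

What comes from a different functional on that same basis set? Here the step carries a 49.8 kcal/mol barrier at M06-2X/6-31G(d)//B3LYP-D3(BJ)/def2-SVP in the gas phase, in electronic energy, above the reactant at its lowest located minimum. The end of the step lies at a -12.5 kcal/mol reaction energy at M06-2X/6-31G(d)//B3LYP-D3(BJ)/def2-SVP in the gas phase, in electronic energy, between the reactant and the product, each at its lowest located minimum. In electronic energy in the gas phase, the change from B3LYP-D3(BJ)/def2-SVP to M06-2X/6-31G(d)//B3LYP-D3(BJ)/def2-SVP raises the barrier, counted from the reactant at its lowest located minimum, by 5.1 kcal/mol.

Back on the basis set of the optimisation, another functional can be tried. The calculation then has a 45.7 kcal/mol barrier at PBE0-D3(BJ)/def2-SVP//B3LYP-D3(BJ)/def2-SVP in the gas phase, in electronic energy, above the reactant at its lowest located minimum. For the whole step it has a -13.9 kcal/mol reaction energy at PBE0-D3(BJ)/def2-SVP//B3LYP-D3(BJ)/def2-SVP in the gas phase, in electronic energy, between the reactant and the product, each at its lowest located minimum. In electronic energy in the gas phase, the change from B3LYP-D3(BJ)/def2-SVP to PBE0-D3(BJ)/def2-SVP//B3LYP-D3(BJ)/def2-SVP moves the barrier, counted from the reactant at its lowest located minimum, by 1.0 kcal/mol: the two values count as about the same.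

Two levels remain, each with a basis set of its own. The first of them puts the climb at a 46.0 kcal/mol barrier at ωB97X-D/6-311+G(d,p)//B3LYP-D3(BJ)/def2-SVP in the gas phase, in electronic energy, above the reactant at its lowest located minimum. Its figure for the whole step is a -16.3 kcal/mol reaction energy at ωB97X-D/6-311+G(d,p)//B3LYP-D3(BJ)/def2-SVP in the gas phase, in electronic energy, between the reactant and the product, each at its lowest located minimum. In electronic energy in the gas phase, the change from B3LYP-D3(BJ)/def2-SVP to ωB97X-D/6-311+G(d,p)//B3LYP-D3(BJ)/def2-SVP raises the barrier, counted from the reactant at its lowest located minimum, by 1.3 kcal/mol.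

The final level puts the climb at a 46.2 kcal/mol barrier at ωB97M-V/def2-TZVP//B3LYP-D3(BJ)/def2-SVP in the gas phase, in electronic energy, above the reactant at its lowest located minimum. Its figure for the whole step is a -15.7 kcal/mol reaction energy at ωB97M-V/def2-TZVP//B3LYP-D3(BJ)/def2-SVP in the gas phase, in electronic energy, between the reactant and the product, each at its lowest located minimum. In electronic energy in the gas phase, the change from B3LYP-D3(BJ)/def2-SVP to ωB97M-V/def2-TZVP//B3LYP-D3(BJ)/def2-SVP raises the barrier, counted from the reactant at its lowest located minimum, by 1.5 kcal/mol.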